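Take the labels across the arrow and ask which bonds have to be made and which have to go: `C/[N+:5]([CH2-:8])=[CH:2]/C#N.CC(=O)O[CH:7]=[CH2:9]>>CC(=O)O[C@@H:7]1[C@@H:2](C#N)[N:5](C)[CH2:8][CH2:9]1`. As drawn, from left to right, this step is a 1,3-dipolar cycloaddition of an azomethine ylide to an alkene. What changes, then? C2-C7 forms, and C8-C9 forms. C7-C9 drops to a single bond, and so does C2-N5. Does anything come away? No: every atom of both reactants ends up in the one product, so you are counting new bonds and no departing fragment.

Now look at what each reacting atom carries, starting with the ylide, `[CH2-:8]/[N+:5](C)=[CH:2]\C#N`. Three atoms make up its reacting stretch: C2, N5 and C8. N5 stands in the middle, bears the formal positive charge and also carries a methyl group. C8 is a methylene end and bears the formal negative charge. C2 is joined to N5 by a double bond as drawn, and it carries one hydrogen and the cyano group.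

Next, the alkene, `[CH2:9]=[CH:7]OC(C)=O`. What is attached to its two carbons? C9 is a bare methylene end. C7 carries one hydrogen and the oxygen of an acetoxy group, so an ester oxygen stands directly on a reacting carbon.

How do the ends pair up? The new bonds join methylene end to methylene end, C8 to C9, and substituted carbon to substituted carbon, C2 to C7. Look at the product, `CC(=O)O[C@H:7]1[CH2:9][CH2:8][N:5](C)[C@@H:2]1C#N`. It holds a ring of five atoms. Walk round it from N5: C2, then C7, then C9, then C8, and back to N5. Each substituent stays on its atom: the methyl group on N5, the cyano group on C2, the acetoxy group on C7. You therefore find the cyano and acetoxy groups on neighbouring ring carbons, while C8 and C9 end as plain ring methylene groups. The product is drawn with a defined configuration at C2 and at C7, and it carries no formal charges.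

The saddle point of this step has the endo shape. How far have the two new bonds come at that point, and where does that put this step among its kind?

At B3LYP-D3(BJ)/def2-SVP in the gas phase: electronic energies, counted from the complex of the two partners; a bond's progress is the share made of its change in Wiberg bond order between the path's two ends. The barrier comes to 7.7 kcal/mol, the reaction energy to -44.5 kcal/mol. At the saddle point C2-C7 measures 2.53 Å (bond order 0.23) and C8-C9 measures 2.23 Å (bond order 0.36). At the saddle point the two forming bonds have come 30% of their way on the mean; its class, 258 steps computed alike, has a median of 27%, with eight of ten from 20% to 30%: this step lies at the upper edge of that span, within a point of its end. Of these steps the half with a reaction energy of -43.0 kcal/mol or under has its saddle points at a median of 26%, the other half at 27%: within a point of each other: in this class the two halves do not part; this step is of the more downhill half. Three classes computed alike, in the order of their median reaction energies, each with that median and with the median of how far the bonds have come at its saddle points: this step's class, 258 steps: -43.0 kcal/mol, 27%; a [2+2] cycloaddition of a ketene with an alkene to a cyclobutanone, 53 steps: -28.4 kcal/mol, 41%; a [1,5]-sigmatropic hydrogen shift, 508 steps: -3.4 kcal/mol, 49%. On a next step of this step's class allow for 7 points to either side of the class's median: eight of ten or more of its steps lie within that. For steps of this kind the more reliable ωB97M-V/def2-TZVP puts the reaction energy about 9 kcal/mol lower than B3LYP-D3(BJ)/def2-SVP does, which would make it about -54 kcal/mol for this step. At ωB97M-V/def2-TZVP the median reaction energy for this step's class would be about -52 kcal/mol in place of -43.0 kcal/mol.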